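Which groups sit on or next to the reacting atoms of `COc1cccc([C:4]2=[C:8](C#N)[C@H:9]3O[C@@H:3]2[CH:2]=[CH:7]3)c1>>COc1cccc(-[c:4]2[c:8](C#N)[cH:9]o[cH:3]2)c1.[CH:7]#[CH:2]`? C9 and C3 each carry one hydrogen and share the bridging oxygen. C8, the neighbour of C9, bears the cyano group. C4, the neighbour of C3, bears a meta-methoxyphenyl group. C7 and C2 each carry one hydrogen and no further group.

What kind of step is this? The step drawn here, read from left to right, is a retro-Diels-Alder loss of an alkyne from a 7-oxanorbornadiene to a furan.

What is the molecule on the left? It is a six-membered ring of the carbons C9, C8, C4, C3, C2 and C7, spanned by an oxygen bridge between C9 and C3. Its two double bonds in that ring are C8-C4 and C2-C7.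

What stands on the right? One molecule is `COc1cccc(-[c:4]2[cH:3]o[cH:9][c:8]2C#N)c1`, a furan, whose five-membered ring consists of the oxygen, C9, C8, C4 and C3. The other is `[CH:7]#[CH:2]`, acetylene, built from C7 and C2.

Which bonds are gone, and which are new? C9-C7 breaks and C3-C2 breaks, and these two bonds are all that tie C7 and C2 to the ring. No new bond joins two atoms that were apart on the left. C2-C7 rises to a triple bond. In the furan written with alternating bonds, C9-C8 rises to a double bond, C4-C3 rises to a double bond, and C8-C4 drops to a single bond.

How many partners do the reacting carbons have on each side? C9 and C3 go from four bonded neighbours to three, and C7 and C2 go from three to two.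

Each reaction energy is taken between the separate, relaxed molecules of the two sides; all energies are electronic energies in the gas phase; only the level of the energy changes: the geometries are those of B3LYP-D3(BJ)/def2-SVP.

From B3LYP/def2-SVP to B3LYP-D3(BJ)/def2-SVP this step's reaction energy goes from 14.1 kcal/mol to 19.9 kcal/mol: the reaction energy shifts by +5.8 kcal/mol.

Among the 242 steps counted for this class, the same change of level shifts the reaction energy by +7.0 kcal/mol in the median, by +5.5 kcal/mol to +10.2 kcal/mol in eight of ten; this step is among those counted and lies inside that span.

For a further step of this class, its reaction energy at B3LYP/def2-SVP plus 7.0 kcal/mol stands for the one at B3LYP-D3(BJ)/def2-SVP, with a margin of 3.2 kcal/mol (how far the span above reaches from its median); such a margin covers the move from one level to the other and says nothing of the error left at the second.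

This step by the rule: 14.1 kcal/mol plus 7.0 kcal/mol comes to 21.1 kcal/mol; the value computed at B3LYP-D3(BJ)/def2-SVP is 19.9 kcal/mol, 1.2 kcal/mol away, inside the margin.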